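`C=C[N:3]=[N+:7]=[N-:2].C[C:6]#[C:4]C(F)F`

What happens to this azide and alkyne cycloaddition when the vinyl group on N3 becomes an allyl group?

Let us begin with the drawings. The vinyl member runs as `C=C[N:3]=[N+:7]=[N-:2].C[C:6]#[C:4]C(F)F>>C=C[n:3]1[n:7][n:2][c:4](C(F)F)[c:6]1C`, and the allyl member runs as `C=CC[N:3]=[N+:7]=[N-:2].C[C:6]#[C:4]C(F)F>>C=CC[n:3]1[n:7][n:2][c:4](C(F)F)[c:6]1C`. On the azide, N3 carries the group that varies, N7 is the central nitrogen and N2 is the end nitrogen. On the alkyne, C6 carries a methyl group and C4 carries the difluoromethyl group. Two bonds form, N3-C6 and N2-C4, and the product has a five-membered ring.

Now place the change. The varied group stands directly on N3, an atom that gains a bond. In the vinyl member the carbon-carbon double bond is attached to N3 directly; in the allyl member a methylene group stands between N3 and that double bond. The alkyne is the same in both.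

That leaves two open questions. What does this swap do to the barrier, and what does it do to each new bond at the transition state?

Take the barrier. Energies are given in electronic energy at ωB97M-V/def2-TZVP//B3LYP-D3(BJ)/def2-SVP in the gas phase, unless something else is named, and a barrier is counted from the complex of the two partners. In the calculation, going from the vinyl member to the allyl member lowers the barrier in electronic energy above the complex of the two partners at ωB97M-V/def2-TZVP//B3LYP-D3(BJ)/def2-SVP in the gas phase by 1.2 kcal/mol, from 23.4 kcal/mol to 22.2 kcal/mol.

Next come the transition states, where the reacting atoms form a ring of five atoms. N3-C6 is the natural bond to examine here, as it closes at the atom carrying the group. N3-C6 at the transition state of the vinyl member, 2.25 Å, is longer than that bond at the transition state of the allyl member, 2.21 Å. Then we go to the other end of the azide, where the optimised structures have N2-C4 measuring 2.14 Å at the transition state of the vinyl member and N2-C4 measuring 2.17 Å at the transition state of the allyl member.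

Lengths are one measure, and bond orders are another. By bond order is meant the Wiberg bond order in the IAO basis, at B3LYP-D3(BJ)/def2-SVP. How far has each bond come? N2-C4 and N3-C6 are about equally far along at the transition state of the vinyl member, and at the transition state of the allyl member, N2-C4 and N3-C6 are about equally far along. Now compare the two members directly. The mean share of their change in bond order that the two forming bonds have made at the transition state of the vinyl member, 21%, and that at the transition state of the allyl member, 21%, are about the same.

Where on the path do these structures stand? The transition state is early in both members.

How evenly do the two bonds change? The synchronicity at the transition state of the vinyl member, 0.92, is smaller than that at the transition state of the allyl member, 0.98.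

And where does the step end? The reaction energy in electronic energy between the minima at the two ends of the path at ωB97M-V/def2-TZVP//B3LYP-D3(BJ)/def2-SVP in the gas phase for the vinyl member, -71.0 kcal/mol, is higher than that for the allyl member, -74.5 kcal/mol.

One pair of energies remains, from the level used for the geometries. The vinyl member has a barrier for the vinyl member of 18.6 kcal/mol in electronic energy above the complex of the two partners at B3LYP-D3(BJ)/def2-SVP in the gas phase. The allyl member has a barrier for the allyl member of 19.1 kcal/mol in electronic energy above the complex of the two partners at B3LYP-D3(BJ)/def2-SVP in the gas phase.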